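The starting structure `C[C@@H:4]1[CH:1]=[C:5](Cl)[CH2:8][C:6]1=[O:3]` is a five-membered ring ketone. C6 carries the carbonyl oxygen O3 and is bonded to two ring neighbours, C4 and C8. C4 bears a methyl group and a hydrogen and is a stereocentre. C8 is a plain methylene. Across the ring from C6 lies the double bond C1-C5, and C5 bears the chlorine. C1 carries one hydrogen and joins C4 to C5.

Which bonds must change? In `C[C@@H:4]1[CH:1]=[C:5](Cl)[CH2:8][C:6]1=[O:3]>>C/[CH:4]=[CH:1]/[C:5](Cl)=[CH2:8].[C-:6]#[O+:3]` C4-C6 breaks and C8-C6 breaks, and C6 leaves with O3 as carbon monoxide, `[C-]#[O+]`. The four ring carbons that remain become a chain. C4-C1 rises to a double bond, C5-C8 rises to a double bond, C6-O3 rises to a triple bond, and C1-C5 drops to a single bond. The product is a diene with the chlorine on the inner carbon C5 and the methyl group on the end carbon C4.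

Where, then, is the fork? The bonds that change are the same on both paths. They part in the geometry about C4-C1, which can come out in two ways: the E-alkene `C=C(Cl)/C=C/C` or the Z-alkene `C=C(Cl)/C=C\C`. Both paths start from the same reactant and both release carbon monoxide. Each path goes by the name of its alkene.

Which path should have the lower barrier, judged from the structures alone? The forecaster pictured the two paths as differing in the way the methyl group on C4 rotates as that carbon flattens. Outward rotation would give the E-alkene and inward rotation would give the Z-alkene. The forecaster reasoned that the ring would still hold the forming diene close to its closed shape at the transition state. An inward methyl group would then be pushed toward the inner hydrogen on C8, and that contact should raise the energy of the Z-alkene path. Outward rotation should carry no such penalty. The forecaster expected that the E-alkene path would have the lower barrier, and it guessed a figure for the gap between the two paths. What follows is electronic energy at ωB97M-V/def2-TZVP on geometries from B3LYP-D3(BJ)/def2-SVP in the gas phase wherever nothing else is named, with each barrier counted from the reactant at its lowest located minimum. The blind forecast that the E-alkene path would have the lower barrier holds: the barrier in electronic energy above the reactant at its lowest located minimum at ωB97M-V/def2-TZVP//B3LYP-D3(BJ)/def2-SVP in the gas phase on the E-alkene path, 54.3 kcal/mol, is lower than that on the Z-alkene path, 59.2 kcal/mol. On the size of the gap, the blind forecast of 3.0 kcal/mol for the gap by which the E-alkene path would lie below the other, both barriers taken in electronic energy above the reactant at its lowest located minimum at ωB97M-V/def2-TZVP//B3LYP-D3(BJ)/def2-SVP in the gas phase, came out 1.9 kcal/mol too small, which counts as a hit.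

What do the two transition states look like? Bond orders are Wiberg bond orders in the IAO basis, at B3LYP-D3(BJ)/def2-SVP. The E-alkene saddle point shows lengths of 2.13 Å for C4-C6 and 2.10 Å for C8-C6 at the E-alkene transition state. At the E-alkene transition state, C4-C6 and C8-C6 are about equally far along. The Z-alkene saddle point shows lengths of 2.10 Å for C4-C6 and 2.19 Å for C8-C6 at the Z-alkene transition state. C8-C6 and C4-C6 are about equally far along at the Z-alkene transition state. As for the place of the saddle point on each path, the transition state is central in both paths. The two paths are about the same in the C4-C6 distance, the mean share of their change in bond order that the two breaking bonds have made and the synchronicity, all at the transition state.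

How far apart do the two barriers lie? The E-alkene path is favoured over the Z-alkene path, of the paths computed. The barrier in electronic energy above the reactant at its lowest located minimum at ωB97M-V/def2-TZVP//B3LYP-D3(BJ)/def2-SVP in the gas phase of the Z-alkene path lies 4.9 kcal/mol above that of the E-alkene path.

Where do the two transition states differ, then? The distance to compare is the one between C8 and C6. C8-C6 at the E-alkene transition state, 2.10 Å, is shorter than that bond at the Z-alkene transition state, 2.19 Å. Does that distance go along with the barrier in this pair?

In this pair the lower barrier in electronic energy above the reactant at its lowest located minimum at ωB97M-V/def2-TZVP//B3LYP-D3(BJ)/def2-SVP in the gas phase goes with the shorter C8-C6 distance at the transition state.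

Now the reaction energies of the two sides. The reaction energy in electronic energy between the separate, relaxed molecules of the two sides at ωB97M-V/def2-TZVP//B3LYP-D3(BJ)/def2-SVP in the gas phase on the E-alkene path, 22.4 kcal/mol, is lower than that on the Z-alkene path, 27.2 kcal/mol.

The barriers can be set side by side once more. The barrier in electronic energy above the reactant at its lowest located minimum at B3LYP-D3(BJ)/def2-SVP in the gas phase on the Z-alkene path, 56.0 kcal/mol, is higher than that on the E-alkene path, 51.6 kcal/mol.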